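We start with what is drawn, and we take our time over it: `O=C(C(F)(F)F)[C:10]1=[C:5](C(F)(F)F)[O:1][C:6](=[O:9])[C:2]1=[O:3]>>[O+:9]#[C-:6].O=C(C(F)(F)F)[C:10]([C:5](C(F)(F)F)=[O:1])=[C:2]=[O:3]`. Take the left side to begin with. The ring as drawn has five atoms. It runs from O1 through C5, C10 and C2 to C6 and back to O1. C5 sits next to the ring oxygen O1 and carries a trifluoromethyl group. C10 is its partner in the ring double bond, and it carries an acyl group that ends in a second trifluoromethyl group. C2 and C6 are two carbonyl carbons bonded to each other, C2 with O3 and C6 with O9. C6 has O1 on one side and C2 on the other.

On the right side we find two molecules. One is carbon monoxide, made of C6 and O9. The other is an open chain in which C2 carries O3 and a double bond to C10, while C5 carries O1 as a carbonyl oxygen and keeps its trifluoromethyl group.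

As drawn, from left to right, this step is a loss of carbon monoxide from a furan-2,3-dione to an alpha-oxoketene.

Now we compare the two sides. Two bonds break, O1-C6 and C6-C2. O1-C5 rises to a double bond, C2-C10 rises to a double bond, C6-O9 rises to a triple bond, and C10-C5 drops to a single bond. The acyl group on C10 and both trifluoromethyl groups keep their links to the rest of the molecule as drawn. One convention for everything that comes: the bond orders are of Wiberg's kind, in the IAO basis and the charges are IAO charges.

Here we turn to a forecaster who reasoned from the structures alone. The forecaster argued that O1-C6 should be the weaker link, a polarised bond in the ring. The forecaster thought that the trifluoromethyl group on C5 would make O1 a poorer donor into C6. C6-C2 was thought to lag, since C2 would have to rehybridise into a ketene carbon. The forecaster concluded that O1-C6 would change before C6-C2. The forecaster pictured one stage with one transition state and no intermediate. The transition state should lie about midway along the path, since the forecaster judged carbon monoxide a stable fragment to leave and the ketene a stabilised product. The forecaster reasoned that the electron-poor ring and the stabilised ketene should set the height of the barrier.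

Now we walk the path from the reactant end, and for that we need a common ruler for the energies. What follows is electronic energy at B3LYP-D3(BJ)/def2-SVP in the gas phase wherever nothing else is named, with each barrier counted from the minimum at the reactant end of the path.

We keep our eyes on O1-C6 and C6-C2, the two bonds that break. 3% into the stretch of the path in which the bonds change, the electronic energy at B3LYP-D3(BJ)/def2-SVP in the gas phase stands at 5.2 kcal/mol above the minimum at the reactant end of the path; O1-C6 is 1.53 Å long (bond order 0.78), C6-C2 is 1.59 Å long (0.85).

Next we look for the top of the profile. Where along the stretch does it come? The transition state comes at 48% of the stretch of the path in which the bonds change. On its position, the blind forecast that the transition state would be central does not hold: judged by how far the bond changes have come, the transition state is late.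

Now the height of that top. The climb to this saddle point comes out as a 23.6 kcal/mol barrier in electronic energy above the minimum at the reactant end of the path at B3LYP-D3(BJ)/def2-SVP in the gas phase. Beside it stands a 22.7 kcal/mol barrier in electronic energy above the minimum at the reactant end of the path at ωB97M-V/def2-TZVP//B3LYP-D3(BJ)/def2-SVP in the gas phase. The blind forecast of 29.0 kcal/mol for the barrier in electronic energy above the minimum at the reactant end of the path at B3LYP-D3(BJ)/def2-SVP in the gas phase lies 5.4 kcal/mol over the calculated value.

We come to the sequence. Do the two breaking bonds change together or one after the other? O1-C6 is half changed at 22% of the stretch of the path in which the bonds change, and C6-C2 is half changed at 43% of that stretch. At the transition state, C6-C2 is less advanced than O1-C6. For the sequence as a whole, the blind forecast that O1-C6 would change before C6-C2 along the path holds: along the path O1-C6 changes before C6-C2.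

How many stages are there on the way across? The forecast that the path would run in one stage holds: the path runs in one stage.

We visit the same two bonds once more, at the close of the stretch in which they change. 98% into the stretch of the path in which the bonds change, the electronic energy at B3LYP-D3(BJ)/def2-SVP in the gas phase stands at 18.6 kcal/mol above the minimum at the reactant end of the path; O1-C6 is 2.52 Å long (bond order 0.05), C6-C2 is 2.68 Å long (0.05). At 98% of that stretch the path is not yet at its end: the energy there lies 8.0 kcal/mol above the minimum at the product end of the path. The calculation gives a reaction energy of 10.6 kcal/mol in electronic energy between the minima at the two ends of the path at B3LYP-D3(BJ)/def2-SVP in the gas phase. With the geometries unchanged, a better level, ωB97M-V/def2-TZVP, gives this step a reaction energy of +3.6 kcal/mol.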